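A four-membered ring. That is what the forecaster pictured at once on seeing `C=[N:9][N:6](C)[C:3](=O)[O:4]O` beside `C[N:6]=[C:3]=O` and `C=[N:9][O:4]O`. I want to retell that reasoning, then set the calculation against it.

I read the structures for myself. In the reactant N9 is bonded to N6, N6 to C3, and C3 to O4. In the products O4 sits on N9. So O4-N9 forms, N6-N9 breaks and C3-O4 breaks. The four reacting atoms make a ring of four at the saddle point. One molecule gives two.

Now the forecaster's chain of thought. The forecaster reasoned that a four-centre array would give poor orbital overlap. It reasoned that the oxygen would have to bridge C3 and N9 while two bonds are stretched at once. It thought that nothing in the molecule would offer acid-base help. From this the forecaster concluded that the barrier should be high for a rearrangement of this kind, and it committed to one figure. On geometry, the forecaster expected the nitrogen-nitrogen bond to be stretched past its reactant value but not severed. It expected the new oxygen-nitrogen contact to be somewhat longer than that, since it thought that bond making would run a little behind bond breaking. The forecaster judged that breaking and making would both stand near the middle, so it expected a central transition state.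

I turn to the calculation, geometry first. The saddle point shows O4-N9 at 1.94 Å and N6-N9 at 2.15 Å and C3-O4 at 1.72 Å at the transition state.

I need a measure for each bond's change. A word on terms: by bond order is meant the Wiberg bond order in the IAO basis, by charge the IAO charge, at B3LYP-D3(BJ)/def2-SVP on the data set's geometries. The calculation gives an O4-N9 bond order of 0.44 at the transition state, an N6-N9 bond order of 0.32 and a C3-O4 bond order of 0.47. For the bond that stays, it gives an N6-C3 bond order of 1.54. On how far each has come: O4-N9 has made 35% of its change in bond order, and N6-N9 has made 69% of its change in bond order. For the third bond, C3-O4 has made 51% of its change in bond order. Over all three, on average the three forming and breaking bonds stand at 52% of their change in bond order. The calculation also gives a synchronicity of 0.83 at the transition state.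

Next the energies. I fix the convention: what follows is electronic energy at B3LYP-D3/TZVP in the gas phase wherever nothing else is named, with each barrier counted from the reactant as the data set optimised it on its own. The RGD1 data set reports no path followed from this saddle point at a DFT level; it assigned the saddle point to this reaction with a trained classifier; the energies, at B3LYP-D3/TZVP, are the set's own, and the bond orders and charges are ours, at B3LYP-D3(BJ)/def2-SVP on the set's geometries.

How high is the climb? The calculation gives an 84.9 kcal/mol barrier in electronic energy at B3LYP-D3/TZVP in the gas phase (above the reactant as the data set optimised it on its own). For the balance of the two sides it gives a reaction energy of 23.0 kcal/mol in electronic energy at B3LYP-D3/TZVP in the gas phase (between the molecules of the two sides, each as the data set optimised it on its own). For the way back it gives a reverse barrier in electronic energy at B3LYP-D3/TZVP in the gas phase (above the separate products, each as the data set optimised it on its own) that comes to 61.9 kcal/mol.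

Now the verdicts, item by item. On the forming bond: the blind forecast of 1.95 Å for O4-N9 at the transition state came out 0.01 Å too long, which counts as a hit. On the breaking nitrogen-nitrogen bond: the forecast of 1.85 Å for N6-N9 came out 0.30 Å too short. On the place of the saddle point: the blind forecast that the transition state would be central holds: this is a central transition state. On the barrier: the blind forecast of 39.0 kcal/mol for the barrier in electronic energy at B3LYP-D3/TZVP in the gas phase (above the reactant as the data set optimised it on its own) came out 45.9 kcal/mol too low.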